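The bonds to be made and broken stand in `O=[N+]([O-])c1cccc([C:3]#[CH:4])c1.C[B:1](Cl)[Cl:7]>>C[B:1](Cl)/[C:3](c1cccc([N+](=O)[O-])c1)=[CH:4]\[Cl:7]`: C3-B1 forms, C4-Cl7 forms and B1-Cl7 breaks. In the same step, C3-C4 drops to a double bond. Boron ends on C3 with its methyl group and its remaining chlorine. C3 keeps the aryl ring with the nitro group, and C4 keeps its hydrogen and takes on Cl7. The step drawn here, read from left to right, is a haloboration of an alkyne, boron and the halogen adding to one side over four centres.

A sceptic wants to know what is meant before accepting any barrier for this step. What kind of energy is being quoted? From which zero does the count start? Does the value change when either of these changes? The convention has to be fixed at the outset. The setting, unless another is named: electronic energy, ωB97M-V/def2-TZVP//B3LYP-D3(BJ)/def2-SVP, the gas phase, with a barrier measured from the separated molecules.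

How high is the saddle point on that footing? The calculation gives a barrier that comes to 20.9 kcal/mol in electronic energy above the separated molecules at ωB97M-V/def2-TZVP//B3LYP-D3(BJ)/def2-SVP in the gas phase.

Is the bare electronic energy enough? Zero-point energy is the vibrational energy that a molecule keeps even in its lowest vibrational state. With this term included, the step has a barrier that comes to 21.6 kcal/mol in electronic energy with zero-point energy above the separated molecules at ωB97M-V/def2-TZVP//B3LYP-D3(BJ)/def2-SVP in the gas phase. How much has that moved the count? Going from electronic energy to electronic energy with zero-point energy at B3LYP-D3(BJ)/def2-SVP in the gas phase moves the barrier, counted from the separated molecules, by 0.7 kcal/mol: the two values count as about the same.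

Enthalpy is the next kind to ask about. Its value for the step is a barrier that comes to 21.2 kcal/mol in enthalpy above the separated molecules at ωB97M-V/def2-TZVP//B3LYP-D3(BJ)/def2-SVP in the gas phase.

What of free energy in its harmonic form? The saddle point now stands at a barrier that comes to 35.2 kcal/mol in free energy (harmonic, 1 atm) above the separated molecules at ωB97M-V/def2-TZVP//B3LYP-D3(BJ)/def2-SVP in the gas phase. The size of the shift needs stating too: going from electronic energy to free energy (harmonic, 1 atm) at B3LYP-D3(BJ)/def2-SVP in the gas phase raises the barrier, counted from the separated molecules, by 14.3 kcal/mol.

How much hangs on the treatment of low modes? Treating them after Grimme yields a barrier that comes to 35.8 kcal/mol in free energy (low modes after Grimme, 1 atm) above the separated molecules at ωB97M-V/def2-TZVP//B3LYP-D3(BJ)/def2-SVP in the gas phase.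

And the standard state? The harmonic treatment gives a barrier that comes to 33.3 kcal/mol in free energy (harmonic, 1 M) above the separated molecules at ωB97M-V/def2-TZVP//B3LYP-D3(BJ)/def2-SVP in the gas phase. The treatment after Grimme gives a barrier that comes to 33.9 kcal/mol in free energy (low modes after Grimme, 1 M) above the separated molecules at ωB97M-V/def2-TZVP//B3LYP-D3(BJ)/def2-SVP in the gas phase.

All of these count from the separated molecules. Yet the two partners also form a complex, and that minimum at the reactant end of the path is a starting point of its own. How high is the saddle point from there? In electronic energy, the computed value is a barrier that comes to 25.6 kcal/mol in electronic energy above the complex of the two partners at ωB97M-V/def2-TZVP//B3LYP-D3(BJ)/def2-SVP in the gas phase.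

How far apart do the two zeros lie? Counted from the complex of the two partners the barrier in electronic energy at B3LYP-D3(BJ)/def2-SVP in the gas phase is 6.5 kcal/mol higher than counted from the separated molecules. The depth of the complex is no sharp number here: in a double-zeta basis close partners borrow each other's basis functions, and that lowers both the complex and the transition state by a few kcal/mol against the separated molecules.

That caution concerns the zero itself. Does the complex also serve as a zero for the other kinds of energy? For enthalpy, the step shows a barrier that comes to 24.6 kcal/mol in enthalpy above the complex of the two partners at ωB97M-V/def2-TZVP//B3LYP-D3(BJ)/def2-SVP in the gas phase. For harmonic free energy, the step shows a barrier that comes to 29.8 kcal/mol in free energy (harmonic, 1 M) above the complex of the two partners at ωB97M-V/def2-TZVP//B3LYP-D3(BJ)/def2-SVP in the gas phase.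

Where does the path end? The product is `CB(Cl)/C(=C\Cl)c1cccc([N+](=O)[O-])c1`. The step shows a -9.3 kcal/mol reaction energy in electronic energy between the minima at the two ends of the path at B3LYP-D3(BJ)/def2-SVP in the gas phase. The path closes with a -7.9 kcal/mol reaction energy in electronic energy between the minima at the two ends of the path at ωB97M-V/def2-TZVP//B3LYP-D3(BJ)/def2-SVP in the gas phase.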